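`C[C:4]#[N+:2][CH-:9]/[C:10](C)=[C:6](/c1cccnc1)[CH3:3]`

Where does H3 stand at the transition state, on its way from C3 to C4? I start from the drawing: `C[C:4]#[N+:2][CH-:9]/[C:10](C)=[C:6](/c1cccnc1)[CH3:3]>>C/[CH:4]=[N:2]/[CH:9]=[C:10](/C)[C:6](c1cccnc1)=[CH2:3]`. As drawn, from left to right, this step is a [1,6] shift of hydrogen from a methyl group, cis to the dipole on the far carbon of the vinyl group, to the nitrile carbon of a C-vinyl nitrile ylide, giving a 2-azatriene.

I read the reactant atom by atom. C4 carries a methyl group and is joined to N2. N2 has the formal positive charge and is bonded to C9. C9 has one hydrogen and the formal negative charge. C9 is bonded to C10, which carries a methyl group and a double bond to C6. C6 carries the pyridine ring and the methyl carbon C3, and C3 holds H3.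

Now the changes. H3-C3 breaks and H3-C4 forms. C3-C6 rises to a double bond. C10-C9 rises to a double bond. C6-C10 drops to a single bond, and N2-C4 drops from a triple to a double bond. In the product, C4 holds the former H3 and C3 is a methylene end.

So I have questions. How long are the two bonds to H3 at the saddle point? Which of them has come further? What happens to the carbon chain? How high is the climb, and where does the step end?

I take the geometry now. The calculation locates the saddle point with a single imaginary frequency of 962i cm-1. There I find H3-C4 at 1.45 Å and H3-C3 at 1.29 Å at the transition state. The ends of the path give the scale: H3-C3 at 1.11 Å at the reactant end of the path and H3-C4 at 1.11 Å at the product end of the path.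

Lengths alone leave the progress open, so I turn to bond orders. By bond order is meant the Wiberg bond order in the IAO basis, by charge the IAO charge, at B3LYP-D3(BJ)/def2-SVP. I read an H3-C4 bond order of 0.37 at the transition state and an H3-C3 bond order of 0.56. H3-C4 has covered 40% of the way to its product bond order, and H3-C3 has covered 41% of the way to its product bond order. At the transition state, H3-C3 and H3-C4 are about equally far along. The transition state is central.

Next, the carbon chain. I note a C3-C6 bond order of 1.23 at the transition state, a C10-C9 bond order of 1.32 and a C6-C10 bond order of 1.44. Along the path the bonds change in one stage.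

Does H3 change its charge in transit? I compare 0.13 e on H3 at the reactant end of the path with 0.12 e on H3 at the transition state.

That leaves the energy. Unless something else is named, an energy here is a free energy (low modes after Grimme, 1 M) at B3LYP-D3(BJ)/def2-TZVP on geometries from B3LYP-D3(BJ)/def2-SVP in the gas phase and a barrier is counted from the minimum at the reactant end of the path. The step has to pass a barrier of 9.1 kcal/mol at B3LYP-D3(BJ)/def2-TZVP//B3LYP-D3(BJ)/def2-SVP in the gas phase, in free energy (low modes after Grimme, 1 M), above the minimum at the reactant end of the path. It ends with a reaction energy of -21.6 kcal/mol at B3LYP-D3(BJ)/def2-TZVP//B3LYP-D3(BJ)/def2-SVP in the gas phase, in free energy (low modes after Grimme, 1 M), between the minima at the two ends of the path.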